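The case is drawn as `O=c1o[cH:6][c:2](C(F)(F)F)[cH:9][cH:7]1.CC(C)(C)[C:5]#[CH:4]>>CC(C)(C)[C:5]1=[CH:4][C@H:6]2OC(=O)[C@@H:7]1[CH:9]=[C:2]2C(F)(F)F`. The ring `O=c1[cH:7][cH:9][c:2](C(F)(F)F)[cH:6]o1` is common to both members: a trifluoromethyl group sits on C2, a hydrogen on C9, the ring oxygen on C6 and the lactone carbonyl carbon on C7. The alkyne carries a hydrogen on C4 and the varied group on C5, a tert-butyl group in `[CH:4]#[C:5]C(C)(C)C` and a difluoromethyl group in `[CH:4]#[C:5]C(F)F`. Two bonds form, C7-C5 and C6-C4, and the oxygen and carbonyl carbon remain as a bridge linking C6 and C7 in the product. There C7-C9 and C2-C6 are drawn as single bonds, C9-C2 and C5-C4 as double bonds. The one change therefore stands directly on an atom that gains a bond.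

The forecaster reasoned that the ring oxygen would feed density into the diene. That density was expected to go into a low-lying acceptor orbital of the alkyne. A difluoromethyl group should pull density from the triple bond and lower that acceptor level. Its small size should also keep the bond forming at C7 free of any penalty. A tert-butyl group would do the opposite: it would raise that level slightly and would have to be pushed toward the lactone carbonyl and the hydrogen on C9. That push was expected to raise the distortion cost. The forecaster concluded that the difluoromethyl member would have the lower barrier and that these two effects would make up the gap.

The level is ωB97M-V/def2-TZVP//B3LYP-D3(BJ)/def2-SVP in the gas phase and the energies are given in electronic energy, unless something else is named; a barrier is counted from the separated molecules. On the direction, the blind forecast that the difluoromethyl member would have the lower barrier holds: the barrier in electronic energy above the separated molecules at ωB97M-V/def2-TZVP//B3LYP-D3(BJ)/def2-SVP in the gas phase for the difluoromethyl member, 20.5 kcal/mol, is lower than that for the tert-butyl member, 22.2 kcal/mol. The blind forecast of 2.5 kcal/mol for the gap by which the difluoromethyl member would lie below the other, both barriers taken in electronic energy above the separated molecules at ωB97M-V/def2-TZVP//B3LYP-D3(BJ)/def2-SVP in the gas phase, came out 0.8 kcal/mol too large, which counts as a hit.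

For the change on C5, the barrier in electronic energy above the separated molecules at ωB97M-V/def2-TZVP//B3LYP-D3(BJ)/def2-SVP in the gas phase of the difluoromethyl member lies 1.7 kcal/mol below that of the tert-butyl member. The geometry's own level gives its account as well: the barrier in electronic energy above the separated molecules at B3LYP-D3(BJ)/def2-SVP in the gas phase for the tert-butyl member, 17.1 kcal/mol, is higher than that for the difluoromethyl member, 15.8 kcal/mol.

What happens at the atom that carries the group, where C7-C5 forms? In the optimised structures, C7-C5 at the transition state of the difluoromethyl member, 2.32 Å, is shorter than that bond at the transition state of the tert-butyl member, 2.53 Å. At the other end of the alkyne, C6-C4 at the transition state of the difluoromethyl member, 2.16 Å, is longer than that bond at the transition state of the tert-butyl member, 2.06 Å. Inside the tert-butyl structure, C7-C5 at the transition state of the tert-butyl member, 2.53 Å, is longer than C6-C4, 2.06 Å. The difluoromethyl structure has its own pair: C6-C4 at the transition state of the difluoromethyl member, 2.16 Å, is shorter than C7-C5, 2.32 Å.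

Bond orders are Wiberg bond orders in the IAO basis, at B3LYP-D3(BJ)/def2-SVP. For the tert-butyl member, C6-C4 is further along than C7-C5 at the transition state of the tert-butyl member. How far have the two new bonds come on average? The mean share of their change in bond order that the two forming bonds have made at the transition state of the tert-butyl member, 33%, and that at the transition state of the difluoromethyl member, 32%, are about the same. How evenly do they change? The synchronicity at the transition state of the tert-butyl member, 0.73, is smaller than that at the transition state of the difluoromethyl member, 0.88. As for the place of the saddle point on the path, the transition state is early in both members.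

Where does the step end? Both members close to the bridged product, and the reaction energy in electronic energy between the separate, relaxed molecules of the two sides at ωB97M-V/def2-TZVP//B3LYP-D3(BJ)/def2-SVP in the gas phase for the tert-butyl member, -41.5 kcal/mol, is higher than that for the difluoromethyl member, -44.9 kcal/mol.

Does the C7-C5 distance at the transition state go along with the barrier in this pair?

In this pair the lower barrier in electronic energy above the separated molecules at ωB97M-V/def2-TZVP//B3LYP-D3(BJ)/def2-SVP in the gas phase goes with the shorter C7-C5 distance at the transition state.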